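Take the bonds to be made and broken, by their atom labels, and read them off the drawing: `C/[N+:9]([CH2-:3])=[CH:8]/C.CC(=O)O[CH:7]=[CH2:2]>>CC(=O)O[C@H:7]1[C@@H:8](C)[N:9](C)[CH2:3][CH2:2]1`. The step drawn here, read from left to right, is a 1,3-dipolar cycloaddition of an azomethine ylide to an alkene. Which bonds are new on the right? Two of them: C8-C7 and C3-C2. And what is gone? You find no bond broken outright in the drawing; C8-N9 drops to a single bond, and C7-C2 drops to a single bond. What are you holding on the left? The ylide `[CH2-:3]/[N+:9](C)=[CH:8]\C` has N9 in the middle, with a formal plus charge and a methyl group of its own. On one side of N9 stands C3, a methylene end with a formal minus charge; on the other stands C8, which carries one hydrogen and a methyl group. The alkene `[CH2:2]=[CH:7]OC(C)=O` is vinyl acetate: C7 bears one hydrogen and the acetoxy group, joined through its oxygen, and C2 is a bare methylene end. And on the right? The product `CC(=O)O[C@@H:7]1[CH2:2][CH2:3][N:9](C)[C@@H:8]1C` is one neutral molecule, a pyrrolidine, with C7, C8, N9, C3 and C2 in a five-membered ring. Its formal charges are gone, and both C7 and C8 are drawn as stereocentres.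

A reaction energy is the difference between the separate, relaxed molecules of the two sides; the two levels differ in how the energy is computed, not in the structures: the geometries are those of B3LYP-D3(BJ)/def2-SVP; all energies are electronic energies in the gas phase. At B3LYP-D3(BJ)/def2-SVP this step's reaction energy is -68.1 kcal/mol; at ωB97M-V/def2-TZVP it is -73.1 kcal/mol, a shift of -5.0 kcal/mol. In this class, with 449 steps counted, the same change of level shifts the reaction energy by -6.9 kcal/mol in the median, by -8.5 kcal/mol to -5.0 kcal/mol in eight of ten; this step is among those counted and lies at the upper end of that span. As to a further step of the class, take 6.9 kcal/mol off the value at B3LYP-D3(BJ)/def2-SVP, and the result estimates that step's reaction energy at ωB97M-V/def2-TZVP, give or take 1.9 kcal/mol (how far that span reaches from its median); the margin is on the shift between the two levels alone, not on how accurate either level is. Worked on this step, -68.1 kcal/mol less 6.9 kcal/mol makes -75.0 kcal/mol; at ωB97M-V/def2-TZVP the calculation gives -73.1 kcal/mol, 1.9 kcal/mol away, inside the margin.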